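In `O=C(C(F)(F)F)[C:1]#[N+:6][S-:8].Fc1cccc([CH:7]=[O:2])c1>>O=C(C(F)(F)F)[C:1]1=[N:6][S:8][O:2][C@H:7]1c1cccc(F)c1`, a trifluoroacetyl group stands directly on C1, while a hydrogen and a phenyl ring with fluorine meta to C7 stand on C7.

As drawn, from left to right, this step is a 1,3-dipolar cycloaddition of a nitrile sulfide to a carbonyl group. This way round is one of two ways in which these two partners could add; calculation alone does not settle which way such partners take in an experiment.

In `O=C(C(F)(F)F)[C:1]#[N+:6][S-:8]` the chain runs from the carbonyl carbon of the trifluoroacetyl group to C1, from C1 by a triple bond to N6, and from N6 to the terminal sulfur S8. N6 bears a formal positive charge and S8 a formal negative charge, and C1 carries no hydrogen. The other partner, `Fc1cccc([CH:7]=[O:2])c1`, is an aromatic aldehyde: C7 is its carbonyl carbon and O2 its carbonyl oxygen, joined by a double bond. The reacting atoms of the nitrile sulfide are its two ends, C1 and S8, with N6 between them, and those of the aldehyde are C7 and O2. Two bonds form: C1-C7 joins the two carbons, and S8-O2 joins sulfur to oxygen. C7-O2 drops to a single bond, and C1-N6 is drawn as a double bond in the product. That product, `O=C([C:1]1=[N:6][S:8][O:2][C@H:7]1c1cccc(F)c1)C(F)(F)F`, holds a new five-membered ring and carries no formal charge on N6 or S8. In it, C1 keeps the trifluoroacetyl group as its substituent outside the ring, and C7 is a stereocentre bearing hydrogen, the fluorinated phenyl ring, O2 and C1.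

Measured from the separated molecules, the two barriers share one level, B3LYP-D3(BJ)/def2-SVP, which also gave geometries and harmonic frequencies; each gas counts as ideal, 1 atm, 298.15 K; in this class two molecules meet at the saddle point. To reach a free energy of activation the electronic barrier is corrected for zero-point energy, for thermal enthalpy and, through minus the temperature times its change, for entropy. In electronic energy the barrier is 10.2 kcal/mol, in free energy 24.7 kcal/mol: this step's correction comes to +14.5 kcal/mol. At the saddle point the two partners travel and tumble as one body; the free motion that is lost shows in the entropy term, +14.3 kcal/mol by itself. Counted over 52 of the class's steps, the correction has a median of +13.8 kcal/mol; the middle four fifths reach from +12.3 kcal/mol to +15.1 kcal/mol; the step told here lies inside that range. Once 13.8 kcal/mol was added, the electronic barrier came within the margin, 1.5 kcal/mol, of the barrier in free energy in at least four of five counted steps; estimate a further step likewise. Here: 24.0 kcal/mol by the sum, 24.7 kcal/mol by the calculation: 0.7 kcal/mol apart, inside the margin.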